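The question: which bonds change in the step `CC(=O)OC[C@@:8]1(c2ccccc2)[CH2:3][C:4](=O)[O:6]1>>CC(=O)OC[C:8](c1ccccc1)=[O:6].O=[C:4]=[CH2:3]`, and how high is its barrier?

C3-C8 and O6-C4 have to be broken, and no bond has to be made between atoms that are apart in the reactant; C3-C4 rises to a double bond and C8-O6 rises to a double bond. These four bonds are the whole ring of the reactant `CC(=O)OC[C@@:8]1(c2ccccc2)[CH2:3][C:4](=O)[O:6]1`, a four-membered lactone whose ring runs C8, C3, C4, O6 and back to C8. C3-C8 and O6-C4 lie opposite each other in that ring and share no atom, and the same is true of C3-C4 and C8-O6. Cutting the ring at the two breaking bonds therefore splits one molecule into two.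

C8 carries the phenyl ring, the acetoxymethyl arm, O6 and C3, four different groups, and it is a stereocentre as drawn. C3 is the ring methylene. C4 is the lactone carbonyl carbon, doubly bonded to its exocyclic oxygen, and O6 is the ring oxygen joining C4 to C8.

Now follow the fragments. One holds C8 and O6: with its bond to C3 gone, C8 is left with the phenyl ring, the acetoxymethyl arm and O6, and C8-O6 rises to a double bond. This fragment is the ketone `CC(=O)OC[C:8](=[O:6])c1ccccc1`, in which C8 is no stereocentre. The other fragment holds C3, C4 and the exocyclic oxygen: C3-C4 rises to a double bond, C4 keeps its double bond to that oxygen, and the result is the ketene `C=C=O`. The acetate ester and the phenyl ring stand as drawn on both sides of the arrow, and no bond in them changes.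

No structure was relaxed in a solvent: each number there rests on single points at the gas-phase geometries and is set against the gas phase; energies are electronic, at B3LYP-D3(BJ)/def2-SVP, the barrier counted from the minimum at the reactant end of the path; 0.5 kcal/mol or less counts as about the same. The calculation gives a barrier of 47.3 kcal/mol in the gas phase. In the conductor-like model acetonitrile lowers the barrier by 0.1 kcal/mol and toluene leaves it unchanged to the tenth of a kcal/mol: both count as about the same as in the gas phase. In SMD acetonitrile raises the barrier by 0.3 kcal/mol and toluene raises it by 0.6 kcal/mol: the first counts as about the same as in the gas phase. The two continuum models part most for toluene: SMD gives a barrier 0.6 kcal/mol higher than the conductor-like model. Charges are IAO charges. The labelled atoms are the ring atoms C3, C4, C8 and O6 of the reactant as drawn; at them C3-C8 and O6-C4 break, and C3-C4 and C8-O6 rise to double bonds. Signs aside, the labelled atoms bear 0.18 e more charge at the transition state than at the reactant end of the path. Take 100 steps computed alike whose labelled atoms bear over 0.10 e more charge, signs aside, at the transition state: acetonitrile in the conductor-like model lowers the barrier in 62 of them, leaves it about the same in 21 and raises it in 17; this step is among the 21 with about the same barrier; in SMD acetonitrile leaves this step's barrier about the same. With the geometries unchanged, a better level, ωB97M-V/def2-TZVP, gives this step a gas-phase barrier of 55.2 kcal/mol.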